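`C[C:8]1=[CH:2][CH:10]=[C:3](c2ccccc2F)[CH2:6][S:7](=O)(=O)[CH2:1]1`

C6-S7 and C1-S7 are the two bonds that have to break in `C[C:8]1=[CH:2][CH:10]=[C:3](c2ccccc2F)[CH2:6][S:7](=O)(=O)[CH2:1]1>>C[C:8](/[CH:2]=[CH:10]\[C:3](c1ccccc1F)=[CH2:6])=[CH2:1].O=[S:7]=O`, and the drawing marks no bond to be made between atoms that start apart. As drawn, from left to right, this step is a cheletropic loss of sulfur dioxide from a 2,7-dihydrothiepine 1,1-dioxide to a hexa-1,3,5-triene whose middle double bond is cis along the chain.

The reactant `C[C:8]1=[CH:2][CH:10]=[C:3](c2ccccc2F)[CH2:6][S:7](=O)(=O)[CH2:1]1` is a seven-membered ring of six carbons and one sulfur, with the atoms in the order C8, C2, C10, C3, C6, S7, C1. S7 bears two oxygens and is flanked by two methylene carbons, C6 and C1. The ring carries double bonds at C2-C8 and C3-C10, with a single bond at C10-C2 between them.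

The product side holds two separate molecules. One is the open-chain triene `[CH2:1]=[C:8](C)/[CH:2]=[CH:10]\[C:3](=[CH2:6])c1ccccc1F`, whose six chain carbons run C1, C8, C2, C10, C3, C6. The other is sulfur dioxide, `O=[S:7]=O`, in which S7 is bonded to two oxygens and to no carbon.

With the sulfur gone from between them, C1 and C6 are the two ends of the chain, each a methylene end. C8-C1 rises to a double bond, C10-C2 rises to a double bond, and C6-C3 rises to a double bond. C2-C8 drops to a single bond, and C3-C10 drops to a single bond.

C8 bears a methyl group. C3 bears a phenyl ring with a fluorine on the ring carbon next to the point of attachment. C2 and C10 each bear one hydrogen.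

A reaction energy is the difference between the separate, relaxed molecules of the two sides; electronic energies in the gas phase are used throughout; the geometries come from B3LYP-D3(BJ)/def2-SVP and stay the same at both levels. For this step the calculation gives a reaction energy of 21.0 kcal/mol at B3LYP-D3(BJ)/def2-SVP and of 27.6 kcal/mol at ωB97M-V/def2-TZVP; that is a shift of +6.6 kcal/mol. In this class, with 137 steps counted, the shift has its median at +7.2 kcal/mol; +5.3 kcal/mol to +8.6 kcal/mol holds eight of ten; this step is among those counted and lies inside that span. For a further step of this class, the estimate of the reaction energy at ωB97M-V/def2-TZVP is the value at B3LYP-D3(BJ)/def2-SVP plus 7.2 kcal/mol, usually to within 1.9 kcal/mol, that span's farthest reach from its median; what the margin covers is the shift's spread among the counted steps, not the error of either level. For this step the rule yields 21.0 kcal/mol plus 7.2 kcal/mol, that is 28.2 kcal/mol, against 27.6 kcal/mol at ωB97M-V/def2-TZVP, a gap of 0.6 kcal/mol, inside the margin.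

How often such an estimate holds was counted on some computed cases of the class; for further cases it may hold less often.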